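Drawn as `C[C:2](C)=[N+:9]=[N-:1].C[C:6]#[C:5]CO>>C[C:2]1(C)[N:9]=[N:1][C:5](CO)=[C:6]1C`, this step has to make two bonds, C2-C6 and N1-C5, and nothing drawn has to break outright. C2-N9 drops to a single bond, and the triple bond C5-C6 ends as the double bond of a new ring of five atoms. What exactly is varied? In this reaction, C5 of `CC#CCO` carries a hydroxymethyl group. The second reaction, `C[C:2](C)=[N+:9]=[N-:1].CC[C:5]#[C:6]C>>CC[C:5]1=[C:6](C)[C:2](C)(C)[N:9]=[N:1]1`, has an ethyl group on C5, and every other position is as before. C5 is an atom that gains a bond, so the varied group sits directly on a reacting atom. The two groups differ in one place: the carbon attached to C5 bears an oxygen in one and a carbon in the other.

A sceptic has to ask several things before saying anything about this swap. Does it touch the barrier at all? If so, in which direction, and by how much? What happens at the transition state, and where does each reaction end?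

The energies need a common footing: unless something else is named, an energy here is an electronic energy at ωB97M-V/def2-TZVP on geometries from B3LYP-D3(BJ)/def2-SVP in the gas phase and a barrier is counted from the separated molecules. Between the two reactions, from the ethyl member to the hydroxymethyl member the barrier in electronic energy above the separated molecules at ωB97M-V/def2-TZVP//B3LYP-D3(BJ)/def2-SVP in the gas phase goes down by 2.4 kcal/mol, from 15.6 kcal/mol to 13.2 kcal/mol.

A barrier is one number, though, and it gives no view of the bonds. Those have to be questioned one at a time, and the terms need defining: bond orders are Wiberg bond orders in the IAO basis and charges are IAO charges, at B3LYP-D3(BJ)/def2-SVP. The bond to question now is N1-C5, at the carbon that carries the varied group; then comes C2-C6, at the other end of the triple bond. How far along the path does the saddle point lie? In the calculation, the transition state is early in both members. And how do the forming bonds and the charges on the reacting atoms compare? Across the pair, the two members are about the same in the mean share of their change in bond order that the two forming bonds have made, the charge on C2, the charge on N1, the charge on C6 and the synchronicity, all at the transition state.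

That leaves C5 itself, the atom that carries the group, and its charge has to be seen in both members. The calculation places -0.10 e on C5 at the transition state of the hydroxymethyl member and -0.08 e on C5 at the transition state of the ethyl member.

Where does each reaction end? For the two products, the reaction energy in electronic energy between the separate, relaxed molecules of the two sides at ωB97M-V/def2-TZVP//B3LYP-D3(BJ)/def2-SVP in the gas phase for the hydroxymethyl member, -61.4 kcal/mol, is lower than that for the ethyl member, -60.0 kcal/mol.

Does the barrier gap hang on one energy method? The method used for the geometries offers a second reading: the barrier in electronic energy above the separated molecules at B3LYP-D3(BJ)/def2-SVP in the gas phase for the hydroxymethyl member, 9.7 kcal/mol, is lower than that for the ethyl member, 12.8 kcal/mol.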